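`CC(=C\c1ccccc1)/[CH:4]=[CH:2]\[CH:7]=[CH:5]/[CH3:3]`

What stands on the reacting atoms? C3 is the carbon of a methyl group at one end of a chain of four alkene carbons, C5, C7, C2 and C4. C4, at the other end, bears a carbon with a methyl group of its own, and that carbon is double-bonded to a carbon carrying a phenyl ring. The step as drawn is `CC(=C\c1ccccc1)/[CH:4]=[CH:2]\[CH:7]=[CH:5]/[CH3:3]>>C/C(=C\c1ccccc1)[CH2:4]/[CH:2]=[CH:7]\[CH:5]=[CH2:3]`.

Which bonds change? H3-C3 breaks and H3-C4 forms. C3-C5 and C7-C2 each rise to a double bond, while C5-C7 and C2-C4 each drop to a single bond.

The step drawn here, read from left to right, is a [1,5]-sigmatropic hydrogen shift.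

What would one expect from these structures? The forecaster reasoned that the shift would cut the conjugation between the styrene half and the new diene half. It reasoned that a terminal methylene would replace a methyl-capped internal alkene. Both changes were expected to cost stability. Relief of the cis,cis arrangement should offset part of that cost. The forecaster concluded that the step would be uphill. The forecaster thought the hydrogen transfer would demand geometric reorganization with little charge stabilization. The substituent on C4 should help the transition state slightly, but the uphill direction should push the barrier up.

How high is the saddle point? Energies are given in electronic energy at ωB97M-V/def2-TZVP//B3LYP-D3(BJ)/def2-SVP in the gas phase, unless something else is named, and a barrier is counted from the reactant at its lowest located minimum. The calculation gives a barrier of 39.2 kcal/mol in electronic energy above the reactant at its lowest located minimum at ωB97M-V/def2-TZVP//B3LYP-D3(BJ)/def2-SVP in the gas phase. Concerning that height, the blind forecast of 36.0 kcal/mol for the barrier in electronic energy above the reactant at its lowest located minimum at ωB97M-V/def2-TZVP//B3LYP-D3(BJ)/def2-SVP in the gas phase came out 3.2 kcal/mol too low.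

What does this barrier become in other kinds of energy? The next kind brings a barrier of 35.8 kcal/mol in electronic energy with zero-point energy above the reactant at its lowest located minimum at ωB97M-V/def2-TZVP//B3LYP-D3(BJ)/def2-SVP in the gas phase. Then comes a barrier of 35.1 kcal/mol in enthalpy above the reactant at its lowest located minimum at ωB97M-V/def2-TZVP//B3LYP-D3(BJ)/def2-SVP in the gas phase. The harmonic treatment brings a barrier of 37.0 kcal/mol in free energy (harmonic, 1 atm) above the reactant at its lowest located minimum at ωB97M-V/def2-TZVP//B3LYP-D3(BJ)/def2-SVP in the gas phase. Treating the low modes apart brings a barrier of 36.7 kcal/mol in free energy (low modes after Grimme, 1 atm) above the reactant at its lowest located minimum at ωB97M-V/def2-TZVP//B3LYP-D3(BJ)/def2-SVP in the gas phase.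

The standard state of a free energy for a dissolved species is the reference concentration at which that species is counted. With that reference, the step has a barrier of 37.0 kcal/mol in free energy (harmonic, 1 M) above the reactant at its lowest located minimum at ωB97M-V/def2-TZVP//B3LYP-D3(BJ)/def2-SVP in the gas phase, and beside it a barrier of 36.7 kcal/mol in free energy (low modes after Grimme, 1 M) above the reactant at its lowest located minimum at ωB97M-V/def2-TZVP//B3LYP-D3(BJ)/def2-SVP in the gas phase.

Where else can the count start? The minimum at the reactant end of the path is a starting point of its own, and from there the step has a barrier of 37.6 kcal/mol in electronic energy above the minimum at the reactant end of the path at ωB97M-V/def2-TZVP//B3LYP-D3(BJ)/def2-SVP in the gas phase.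

Where does the step lead? The step has a reaction energy in electronic energy between the separate, relaxed molecules of the two sides at ωB97M-V/def2-TZVP//B3LYP-D3(BJ)/def2-SVP in the gas phase that comes to 1.5 kcal/mol. The blind forecast of 6.0 kcal/mol for the reaction energy in electronic energy between the separate, relaxed molecules of the two sides at ωB97M-V/def2-TZVP//B3LYP-D3(BJ)/def2-SVP in the gas phase came out 4.5 kcal/mol too high. The path has a reaction energy in electronic energy between the minima at the two ends of the path at ωB97M-V/def2-TZVP//B3LYP-D3(BJ)/def2-SVP in the gas phase that comes to 1.6 kcal/mol. The geometry method gives a reaction energy in electronic energy between the minima at the two ends of the path at B3LYP-D3(BJ)/def2-SVP in the gas phase that comes to 3.5 kcal/mol.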